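Which bonds have to be made and broken in `[H]/N=C1\O[C:3](C)(C)[CH:4]1[C-:6]=[NH2+:9]>>[H]/N=C1\O[C:3](C)(C)[C:6]([NH2:9])=[CH:4]1`?

The class of this step gathers steps that start from one molecule, drawn from a public data set and recomputed at one level, in each of which, as here, a carbon-carbon bond forms, a carbon-carbon bond breaks, a carbon-carbon single bond becomes a double bond and a carbon-nitrogen double bond becomes a single bond. Membership goes by the changing bonds and by which of them share an atom, not by what else the molecule bears; the largest member has 9 non-hydrogen atoms.

Let us name them by label: C3-C6 has to be made, and C3-C4 has to be broken. What do you start from? The reactant is a four-membered ring of three carbons and one oxygen. Where is C3 in that ring? It is the ring carbon bonded to the oxygen, and it bears two methyl groups. C4 is its neighbour on the other side; it bears one hydrogen and, outside the ring, C6. The remaining ring carbon stands between the oxygen and C4, with a double bond to a nitrogen that bears one hydrogen. And what about C6? It has no hydrogen, a formal negative charge and a double bond to N9, while N9 bears two hydrogens and a formal positive charge. Two further bonds change in the same step: C6-N9 drops to a single bond, and C6-C4 rises to a double bond. What is new in the product? Its ring has five members, four carbons and one oxygen. C6 now stands in the ring between C3 and C4 and bears an amino group, and neither formal charge remains.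

The two barriers told here count from the minimum at the reactant end of the path; in this class one molecule passes through the saddle point; all at B3LYP-D3(BJ)/def2-SVP in the gas phase, the geometries and harmonic frequencies too. The zero-point energy is the vibrational energy left at absolute zero; the saddle point's share less the starting point's is added to the electronic barrier. This step has an electronic barrier of 36.4 kcal/mol; with zero-point energy it stands at 34.7 kcal/mol: a correction of -1.7 kcal/mol. Counted over 114 of the class's steps, the correction has a median of -1.7 kcal/mol; the middle four fifths reach from -2.2 kcal/mol to -1.3 kcal/mol; the step told here lies inside that range. A margin of 0.5 kcal/mol around the electronic barrier less 1.7 kcal/mol took in at least four in five of these steps: keep it for a further step. Here: 34.7 kcal/mol with the median correction, 34.7 kcal/mol by the calculation: 0.0 kcal/mol apart, inside the margin.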